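Notes to self, the step in question: `Clc1ccc(/[CH:9]=[CH:8]\[CH:1]=[CH:2]/[CH:6]=[CH2:4])cc1>>Clc1ccc([C@@H:9]2[CH2:4][CH:6]=[CH:2][CH:1]=[CH:8]2)cc1`.

On seeing the structures, the forecaster thought of an open chain that could curl round until its two ends meet.

My own reading of the drawing comes next. The open chain runs C9, C8, C1, C2, C6, C4, with double bonds between C9 and C8, between C1 and C2, and between C6 and C4. C9 carries the para-chlorophenyl group and C4 is a methylene end. The product carries a six-membered carbon ring and has one stereocentre, at C9. C4-C9 forms. C6-C2 and C1-C8 rise to double bonds, and C4-C6, C2-C1 and C8-C9 drop to single bonds. No hydrogen moves: each chain carbon carries the same number of hydrogens on both sides. The chlorine and the benzene ring come through as drawn.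

As drawn, from left to right, this step is a 6 pi electrocyclic ring closure.

The forecaster pictured a cyclic transition state with the electrons shared around the closing ring. It expected the para-chlorophenyl group to extend conjugation in the open chain and to keep some overlap with the cyclic array, with a small net effect on the barrier. The forecaster judged that gentle heating should be enough to close this chain, and it inferred an electronic barrier from that. It reasoned that free energy would add a further cost for the torsional freedom lost as the chain locks into the ring. The forecaster expected C4-C9 at the saddle point to lie beyond a normal single bond and within bonding reach. The forecaster reasoned that the pi bonds would have shifted only partway and that the new sigma bond would be partly formed, and it concluded that the transition state would be central.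

What does the calculation do with all that? Three things need checking: how high the climb is, how long the new bond is at the saddle point, and where the saddle point sits on the way from chain to ring.

What follows is free energy (harmonic, 1 M) at PBE0-D3(BJ)/def2-SVP on geometries from B3LYP-D3(BJ)/def2-SVP in the gas phase, with each barrier counted from the minimum at the reactant end of the path, wherever nothing else is named.

One question comes ahead of the height itself: how much does a surrounding medium move the climb? At B3LYP-D3(BJ)/def2-SVP, in electronic energy, the SMD (solvation model based on density) continuum model of toluene in place of the gas phase moves the barrier, counted from the reactant at its lowest located minimum, by 0.4 kcal/mol: the two values count as about the same. The second continuum check is this one: at B3LYP-D3(BJ)/def2-SVP, in electronic energy, the SMD (solvation model based on density) continuum model of acetonitrile in place of the gas phase moves the barrier, counted from the reactant at its lowest located minimum, by 0.6 kcal/mol: the two values count as about the same.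

Now the height of the climb across the methods.

On the geometries optimised at B3LYP-D3(BJ)/def2-SVP, the saddle point's and those of the minima on both sides, the barrier in free energy (harmonic, 1 M) above the minimum at the reactant end of the path in the gas phase comes to 23.8 kcal/mol at B3LYP-D3(BJ)/def2-SVP, 24.4 kcal/mol at B3LYP/6-31G(d), 25.3 kcal/mol at M06-2X/6-311+G(d,p), 26.0 kcal/mol at M06-2X/def2-TZVP and 22.4 kcal/mol at PBE0-D3(BJ)/def2-SVP.

The blind forecast of 31.0 kcal/mol for the barrier in free energy (harmonic, 1 M) above the minimum at the reactant end of the path at PBE0-D3(BJ)/def2-SVP//B3LYP-D3(BJ)/def2-SVP in the gas phase was 8.6 kcal/mol too high.

The path runs in one stage. Past the saddle point the path reaches the ring, with a reaction energy that comes to -23.3 kcal/mol between the minima at the two ends of the path, in free energy (harmonic, 1 M) at PBE0-D3(BJ)/def2-SVP//B3LYP-D3(BJ)/def2-SVP in the gas phase.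

Next, the saddle point itself, which comes with a single imaginary frequency of 543i cm-1. For the new bond the optimised structure has C4-C9 measuring 2.32 Å at the transition state. The forecast of 2.22 Å for C4-C9 was 0.10 Å too short, which counts as a hit. The closed ring, as the reference for that distance, has C4-C9 measuring 1.55 Å at the product end of the path.

Charges are IAO charges and bond orders are Wiberg bond orders in the IAO basis, at B3LYP-D3(BJ)/def2-SVP.

The two ends of the chain get a look before the bonds. One end shows C4 with a charge of -0.26 e at the reactant end of the path and C4 with a charge of -0.27 e at the transition state. The other end shows C9 with a charge of -0.14 e at the reactant end of the path and C9 with a charge of -0.13 e at the transition state.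

How far have the bonds come? C4-C9 has covered 39% of the way to its product bond order, with a C4-C9 bond order of 0.40. The two bonds drawn double in the ring stand at a C6-C2 bond order of 1.45 and a C1-C8 bond order of 1.48. The three bonds drawn double in the open chain stand at a C4-C6 bond order of 1.46, a C2-C1 bond order of 1.39 and a C8-C9 bond order of 1.39.

The blind forecast that the transition state would be central does not hold: the saddle point is early.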